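`O[C:2]1(O)[C:4](=[O:5])[CH:8]=[CH:7][NH:6]1`

Two bonds define this rearrangement: C2-C7 forms and C2-C4 breaks. The starting compound `O=C1C=CNC1(O)O`, written with labels as `O[C:2]1(O)[C:4](=[O:5])[CH:8]=[CH:7][NH:6]1`, is a five-membered ring in which C2 carries two hydroxyl groups and is joined on one side to the nitrogen N6 and on the other to the carbonyl carbon C4. In the product `[O:5]=[C:4]=[CH:8][CH:7]1[NH:6][C:2]1(O)O` the atom C2 has moved across to C7, so that C2, C7 and N6 make a three-membered ring as drawn. C4 has left the ring. It now hangs from C8 as the end of a chain. As drawn, C7-C8 drops to a single bond, while C4-C8 rises to a double bond. At the saddle point four of the six labelled atoms form a ring, and a bond that changes only in its computed order lies outside it.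

All structures, the saddle point and the minima on both sides of it, were optimised at B3LYP-D3(BJ)/def2-SVP; every other level enters as a single point on these structures. What remains open is a matter of numbers. How high is the barrier for trading a five-membered ring for a three-membered one? How does the energy of the product end compare with that of the reactant end? How far does either value depend on the level chosen?

On the convention used here, energies are given in electronic energy at B3LYP-D3(BJ)/def2-SVP in the gas phase, unless something else is named, and a barrier is counted from the minimum at the reactant end of the path. For the climb to the saddle point the calculation gives a barrier of 87.3 kcal/mol in electronic energy above the minimum at the reactant end of the path at B3LYP-D3(BJ)/def2-SVP in the gas phase. Across the whole step it finds a reaction energy of 40.7 kcal/mol in electronic energy between the minima at the two ends of the path at B3LYP-D3(BJ)/def2-SVP in the gas phase.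

The nearest relative by name leaves out the dispersion term, and the single points yield a barrier of 86.8 kcal/mol in electronic energy above the minimum at the reactant end of the path at B3LYP/def2-SVP//B3LYP-D3(BJ)/def2-SVP in the gas phase. Here at B3LYP-D3(BJ)/def2-SVP, in electronic energy, the D3(BJ) dispersion term moves the barrier, counted from the minimum at the reactant end of the path, by 0.4 kcal/mol, which counts as about the same. For the two end points the same treatment has a reaction energy of 39.5 kcal/mol in electronic energy between the minima at the two ends of the path at B3LYP/def2-SVP//B3LYP-D3(BJ)/def2-SVP in the gas phase.

The remaining level differs in both parts of its name, and it returns a barrier of 88.1 kcal/mol in electronic energy above the minimum at the reactant end of the path at ωB97M-V/def2-TZVP//B3LYP-D3(BJ)/def2-SVP in the gas phase. Its value for the two ends is a reaction energy of 37.5 kcal/mol in electronic energy between the minima at the two ends of the path at ωB97M-V/def2-TZVP//B3LYP-D3(BJ)/def2-SVP in the gas phase. As for the barrier, going from B3LYP-D3(BJ)/def2-SVP to ωB97M-V/def2-TZVP//B3LYP-D3(BJ)/def2-SVP, in electronic energy in the gas phase, moves the barrier, counted from the minimum at the reactant end of the path, by 0.8 kcal/mol, which counts as about the same.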